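`O=[C:7]1[CH:4]=[C:3](C(F)F)[C@@H:5]1Cl`

In the reaction as drawn, a chlorine atom and a hydrogen sit on C5, a difluoromethyl group sits on C3, and a carbonyl oxygen sits on C7, the carbon bonded to C5: `O=[C:7]1[CH:4]=[C:3](C(F)F)[C@@H:5]1Cl>>O=[C:7]=[CH:4]/[C:3](C(F)F)=[CH:5]\Cl`. As drawn, from left to right, this step is an electrocyclic ring opening of a cyclobutenone to a vinylketene. The reactant is a ring of four carbon atoms, with C7, C4, C3 and C5 in that order around it. C7 is the ring's carbonyl carbon and is bonded to C4 and C5. C4 bears one hydrogen and is joined to C3 by the ring's one carbon-carbon double bond. C3 bears the difluoromethyl group, whose own carbon lies outside the ring and carries two fluorine atoms and a hydrogen. C5 is the one saturated ring atom and the one stereocentre, with its configuration given in the drawing. One bond breaks: C7-C5, the ring bond between the carbonyl carbon and the chlorine-bearing carbon. C7-C4 rises to a double bond. C3-C5 rises to a double bond. C4-C3 drops to a single bond. All four ring atoms take part in these changes, and no bond to oxygen, chlorine, fluorine or hydrogen stands among them. The product is an open chain with no ring. New in it is the ketene unit, in which C7 carries double bonds to oxygen and to C4, and the double bond C3-C5. C5 is no longer a stereocentre, and as drawn its chlorine stands on the same side of C3-C5 as C4. The geometries come from B3LYP-D3(BJ)/def2-SVP; the barriers, electronic energies in the gas phase, count from the reactant at its lowest located minimum. At M06-2X/def2-TZVP this step's barrier is 34.5 kcal/mol, at ωB97M-V/def2-TZVP 35.2 kcal/mol: a move by +0.7 kcal/mol. For that change the class's median is +0.8 kcal/mol over 578 steps computed alike; eight of ten lie between +0.4 kcal/mol and +1.2 kcal/mol; this step lies inside that span. A next step of this class computed alike: its barrier at M06-2X/def2-TZVP plus the class's median, give or take 0.4 kcal/mol, is what to expect at ωB97M-V/def2-TZVP: it held in eight of ten or more of these steps. For this step too the sum came within the allowance: 35.3 kcal/mol, 0.1 kcal/mol from its barrier at ωB97M-V/def2-TZVP.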